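What happens to the atoms in this step, and what barrier does it have in two kinds of calculation?

Look at the drawing, `Clc1cccc(/[CH:4]=[CH:5]/[CH2:3][SiH3:8])c1>>Clc1cccc([C@H:4]([SiH3:8])[CH:5]=[CH2:3])c1`, and read off the groups on the reacting atoms: a silyl group on C3 and a chlorophenyl ring on C4. The step drawn here, read from left to right, is a 1,3-silyl shift of an allylsilane.

Let us take the reactant atom by atom. Its chain has three carbons, C4, C5 and C3, in that order, with a double bond between C4 and C5. C4 bears one hydrogen and the six-membered ring. The chlorine stands meta to the ring carbon joined to C4. C5 bears one hydrogen. C3 is a methylene carbon, with two hydrogens, and it is bonded to Si8. Si8 bears three hydrogens, and C3 is its one carbon neighbour. The ring and C3 stand trans across the double bond. No atom has a formal charge, and the reactant has no stereocentre.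

Now read the changes across the arrow. One bond forms and one breaks: Si8-C4 forms, and Si8-C3 breaks. The silyl group thus passes from one end of the chain to the other, with C5 lying between those two ends. C3-C5 rises to a double bond, and C5-C4 drops to a single bond. The three hydrogens on Si8 stay there, and the ring and its chlorine keep all their bonds as drawn.

The product is an isomer of the reactant with a terminal alkene at C3. C4 is now a stereocentre, bearing hydrogen, the ring, the silyl group and C5, and it is drawn as one enantiomer.

Geometries from B3LYP-D3(BJ)/def2-SVP; on them electronic energies in the gas phase, barriers from the reactant at its lowest located minimum. At B3LYP-D3(BJ)/def2-SVP this step's barrier is 47.8 kcal/mol, at ωB97M-V/def2-TZVP 47.0 kcal/mol: a move by -0.8 kcal/mol. That move has a median of -1.5 kcal/mol in its class (138 steps computed alike) and runs from -2.7 kcal/mol to 0.0 kcal/mol in eight of ten: this step lies inside that span. In eight of ten or more of these steps the class's median, added to the barrier at B3LYP-D3(BJ)/def2-SVP, gave the barrier at ωB97M-V/def2-TZVP to within 1.5 kcal/mol: on a next step of the class computed alike allow for that much. On this step itself 47.8 kcal/mol with the median added gives 46.3 kcal/mol, 0.7 kcal/mol from the 47.0 kcal/mol at ωB97M-V/def2-TZVP: within that allowance; with nothing added the two barriers lie 0.8 kcal/mol apart; this step is itself among the 138 steps counted.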